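How does this nitrile oxide join the alkyne to make its ring, and how high is the climb on the way there?

Let us take it slowly and begin at the reactant end of the path, with both molecules exactly as drawn: `O=[N+]([O-])c1ccc([C:2]#[N+:8][O-:1])cc1.C[C:5]#[C:9]C>>C[c:5]1[c:2](-c2ccc([N+](=O)[O-])cc2)[n:8][o:1][c:9]1C`. The step drawn here, read from left to right, is a 1,3-dipolar cycloaddition of a nitrile oxide to an alkyne.

Read the left side atom by atom. In the first molecule, C2 carries a benzene ring, and that ring has a nitro group at the para position relative to C2. C2 is joined by a triple bond to N8, which bears a formal positive charge, and N8 is joined by a single bond to O1, which bears a formal negative charge. The chain of three atoms thus has a carbon at one end and an oxygen at the other. In the second molecule, C5 and C9 are joined by a triple bond, and each of them carries one methyl group.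

Now read the right side. The product holds a five-membered ring of three carbons, one nitrogen and one oxygen.

In that ring C2 is bonded to C5, and O1 is bonded to C9. Two bonds form, then: C2-C5 and O1-C9. The formal charges on N8 and O1 are gone from the drawing. N8 and O1 remain neighbours in the ring, as do C2 and N8, and C5 and C9. The nitro group and the two methyl groups stand in the product as they stood in the reactants.

That leaves three things open. Where does the transition state lie? The transition state comes at 23% of the stretch of the path in which the bonds change.

For the height we need a convention. Unless something else is named, barriers are counted from the complex of the two partners and given in electronic energy, in the gas phase, at B3LYP-D3(BJ)/def2-SVP. How high is the barrier? The calculation gives a barrier of 20.4 kcal/mol at B3LYP-D3(BJ)/def2-SVP in the gas phase, in electronic energy, above the complex of the two partners. Beside it stands a barrier of 22.4 kcal/mol at ωB97M-V/def2-TZVP//B3LYP-D3(BJ)/def2-SVP in the gas phase, in electronic energy, above the complex of the two partners.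

Bond orders come in now. Bond orders are Wiberg bond orders in the IAO basis. How far have the forming bonds come at the transition state? The two forming bonds have made 19% of their change in bond order at the transition state, on average: by that measure (under 40% early, over 60% late) it is early; where it lies on the way, in per cent of the stretch, is another measure. The path has a single stage.

Now look once more at the atom pairs C2 with C5 and O1 with C9. In the calculation, 51% of the way along the stretch of the path in which the bonds change, the electronic energy at B3LYP-D3(BJ)/def2-SVP in the gas phase lies 5.9 kcal/mol above the complex of the two partners; C2-C5 measures 1.89 Å (bond order 0.70), O1-C9 measures 2.06 Å (0.51).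

Stay with C2-C5 and O1-C9. On the computed path, 98% of the way along that stretch, the energy lies at -58.2 kcal/mol; C2-C5 measures 1.49 Å (bond order 1.15), O1-C9 measures 1.46 Å (1.04).

From the point at 98% of that stretch the energy has 14.1 kcal/mol yet to fall to the minimum at the product end of the path. The step has a reaction energy of -72.3 kcal/mol at B3LYP-D3(BJ)/def2-SVP in the gas phase, in electronic energy, between the minima at the two ends of the path.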